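Question: follow the step `N#CC[N:8]=[N+:7]=[N-:3].CCC[C:1]#[C:6]C>>CCC[c:1]1[n:8](CC#N)[n:7][n:3][c:6]1C` along its path and state where its transition state lies and how high it stands.

Answer: at the reactant end of the path stand two molecules. In the azide, the three nitrogen atoms N8, N7 and N3 lie in a row, with a formal positive charge on N7 and a formal negative charge on the terminal atom N3. N8 carries a methylene group, and that group carries the cyano group. In the alkyne, C1 and C6 are joined by a triple bond; C1 bears a propyl group and C6 a methyl group. N8 and C1 are unbonded here, and so are N3 and C6.

As drawn, from left to right, this step is a 1,3-dipolar cycloaddition of an azide to an alkyne.

The product as drawn holds a five-membered ring made of C1, C6, N3, N7 and N8. The propyl group stands on C1, the methyl group on C6 and the cyanomethyl group on N8, while N7 and N3 carry no substituent. Two bonds form, N8-C1 and N3-C6. The substituted end of the azide thus meets the propyl-bearing carbon, and the terminal nitrogen meets the methyl-bearing carbon. N7-N3 is drawn as a double bond in the azide and C1-C6 as a triple bond in the alkyne, and both are ring bonds in the product.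

Unless the sentence names something else, read every energy as electronic energy at B3LYP-D3(BJ)/def2-SVP in the gas phase and every barrier as measured from the complex of the two partners. For the bonds, by bond order is meant the Wiberg bond order in the IAO basis. The path runs in one stage.

Which lengths and bond orders do N8-C1 and N3-C6 have on the climb? The point at 24% of the stretch of the path in which the bonds change has an electronic energy at B3LYP-D3(BJ)/def2-SVP in the gas phase of 19.2 kcal/mol above the complex of the two partners, with 2.29 Å for N8-C1 (bond order 0.21), 2.21 Å for N3-C6 (0.25).

Where does the transition state lie? The transition state lies at 28% of the stretch of the path in which the bonds change.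

How high does it stand? The calculation gives a 19.3 kcal/mol barrier above the complex of the two partners, in electronic energy at B3LYP-D3(BJ)/def2-SVP in the gas phase. Beside it stands a 23.2 kcal/mol barrier above the complex of the two partners, in electronic energy at ωB97M-V/def2-TZVP//B3LYP-D3(BJ)/def2-SVP in the gas phase.

How far have the bond changes come at that saddle point? Judged by how far the bond changes have come at the transition state, 21% on average (under 40% early, over 60% late), the transition state is early; the per cent of the stretch says where it lies on the way, which is another measure.

What do N8-C1 and N3-C6 show further along the path? The point at 77% of the stretch of the path in which the bonds change has an electronic energy at B3LYP-D3(BJ)/def2-SVP in the gas phase of 22.5 kcal/mol below the complex of the two partners, with 1.74 Å for N8-C1 (bond order 0.88), 1.52 Å for N3-C6 (1.05). At 77% of that stretch the path is not yet at its end: the energy there lies 44.1 kcal/mol above the minimum at the product end of the path. The step has a -66.6 kcal/mol reaction energy between the minima at the two ends of the path, in electronic energy at B3LYP-D3(BJ)/def2-SVP in the gas phase.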